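Note to self, for rereading later. The ring to hold in mind is the ring of the reacting atoms at the saddle point of `CC[C:1]([CH:9]=[CH2:2])=[CH2:6].C[C:5](C(=O)C(F)(F)F)=[CH2:4]>>CC[C:1]1=[CH:9][CH2:2][C@:5](C)(C(=O)C(F)(F)F)[CH2:4][CH2:6]1`: six atoms, running C1, C9, C2, C5, C4, C6 and back to C1.

Now the partners, atom by atom. The diene `[CH2:2]=[CH:9][C:1](=[CH2:6])CC` has its two ends at C2 and C6, its inner carbons at C9 and C1, and an ethyl group on C1. In the dienophile `[CH2:4]=[C:5](C)C(=O)C(F)(F)F`, C4 is a methylene end, and C5 carries a methyl group and the trifluoroacetyl group. Two bonds form, C2-C5 and C6-C4. Meanwhile C1-C6 drops to a single bond, C2-C9 drops to a single bond, C5-C4 drops to a single bond, and C9-C1 rises to a double bond. The product `CC[C:1]1=[CH:9][CH2:2][C@:5](C)(C(=O)C(F)(F)F)[CH2:4][CH2:6]1` keeps the ethyl group on C1, and its C5 now holds the methyl and trifluoroacetyl groups inside the new ring. The step drawn here, read from left to right, is a Diels-Alder reaction. The transition state treated in these notes is the exo one, with the trifluoroacetyl carbonyl group s-cis to the reacting C5-C4 double bond.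

The saddle point and the minima on both sides were optimised at B3LYP-D3(BJ)/def2-SVP. Every other level below is a single point on those geometries. What is open: how far does the barrier differ from one level to the next for this one saddle point, and in which direction does each shift go? What does each level give for the reaction energy?

The setting, unless another is named: electronic energy, B3LYP-D3(BJ)/def2-SVP, the gas phase, with a barrier measured from the separated molecules.

Shifts come before barriers in these notes. Start with the pair that differs in basis set alone: from B3LYP-D3(BJ)/def2-SVP to B3LYP-D3(BJ)/def2-TZVP//B3LYP-D3(BJ)/def2-SVP the barrier, counted from the separated molecules, rises by 4.2 kcal/mol; both barriers are in electronic energy in the gas phase. Next in line is a level with another functional and another basis set: from B3LYP-D3(BJ)/def2-SVP to M06-2X/6-31G(d)//B3LYP-D3(BJ)/def2-SVP the barrier, counted from the separated molecules, rises by 3.5 kcal/mol; both barriers are in electronic energy in the gas phase. Then comes the remaining level, again with both replaced: from B3LYP-D3(BJ)/def2-SVP to ωB97X-D/6-311+G(d,p)//B3LYP-D3(BJ)/def2-SVP the barrier, counted from the separated molecules, rises by 5.9 kcal/mol; both barriers are in electronic energy in the gas phase.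

How high is the barrier itself at each level, taken in that same order? With the saddle point and the minima on both sides kept as optimised at B3LYP-D3(BJ)/def2-SVP, the barrier in electronic energy above the separated molecules in the gas phase comes to 8.0 kcal/mol at B3LYP-D3(BJ)/def2-SVP, 12.2 kcal/mol at B3LYP-D3(BJ)/def2-TZVP, 11.5 kcal/mol at M06-2X/6-31G(d) and 13.9 kcal/mol at ωB97X-D/6-311+G(d,p).

The reaction energies get their own paragraph, from the separated reactants through to the product, in the same order of levels. The calculation starts from a reaction energy that comes to -44.2 kcal/mol between the separate, relaxed molecules of the two sides, in electronic energy at B3LYP-D3(BJ)/def2-SVP in the gas phase. Next comes a reaction energy that comes to -35.4 kcal/mol between the separate, relaxed molecules of the two sides, in electronic energy at B3LYP-D3(BJ)/def2-TZVP//B3LYP-D3(BJ)/def2-SVP in the gas phase. Then there is a reaction energy that comes to -49.7 kcal/mol between the separate, relaxed molecules of the two sides, in electronic energy at M06-2X/6-31G(d)//B3LYP-D3(BJ)/def2-SVP in the gas phase. The last entry for this step is a reaction energy that comes to -46.4 kcal/mol between the separate, relaxed molecules of the two sides, in electronic energy at ωB97X-D/6-311+G(d,p)//B3LYP-D3(BJ)/def2-SVP in the gas phase.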